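Groups around the reacting atoms, straight off the drawing: `C/[N:1]=[N+:5](\C)[N-:2]c1ccccc1F.Br[C:9]#[CH:4]>>C[N:1]1[N:5](C)[N:2](c2ccccc2F)[C:9](Br)=[CH:4]1`. The nitrogen chain runs N1, N5, N2. N1 is the end with a methyl group, and a double bond joins it to N5. N5, the middle nitrogen, has a methyl group of its own and carries the formal positive charge. N2, the other end, carries the formal negative charge and bears an aryl group: a phenyl ring with fluorine on the ring carbon next to the one attached to N2. The partner is bromoacetylene, with the triple bond C4-C9: C9 bears the bromine, C4 bears a hydrogen.

Two bonds form: N1-C4, which puts the methyl-bearing end of the chain on the hydrogen-bearing carbon, and N2-C9, which puts the aryl-bearing end on the bromine-bearing carbon. No bond is drawn as breaking. N1-N5 drops to a single bond, and C4-C9 drops to a double bond. The product has a new five-membered ring, closed through N1, N5, N2, C9 and C4. The formal charges are gone: each of the three nitrogens is neutral, with three single bonds.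

47 reactions that we have computed ourselves make up a card (a summary in numbers, counted over reactions of one class) of this reaction's class: each is, as drawn, a 1,3-dipolar cycloaddition of an azimine to an alkyne; they all pair an azimine that bears methyl groups on its middle nitrogen and one end nitrogen and a group on the other, with a terminal alkyne; the card takes, of each reaction, the path that bonds the substituted carbon of the alkyne to the end nitrogen of the dipole that bears no methyl group; in all they have 15 to 19 non-hydrogen atoms. All energies here are electronic, at ωB97M-V/def2-TZVP//B3LYP-D3(BJ)/def2-SVP in the gas phase, and a barrier is measured from the separated molecules. Half of the card's barriers lie under 15.1 kcal/mol, half over it; the middle eight tenths reach from 11.3 kcal/mol to 17.7 kcal/mol. On its own members, one left out at a time, the card's estimate errs by 2.4 kcal/mol on the mean and stays within two kcal/mol for 51% of them. For this reaction the estimate, the median of the other members, is 15.0 kcal/mol. This reaction's calculated barrier is 16.2 kcal/mol. Against the card's middle eight tenths this barrier lies inside the span. The estimate came out 1.2 kcal/mol too low, a miss smaller than the card's mean error of 2.4 kcal/mol. At the saddle point, N1-C4 spans 1.96 Å to 2.06 Å over the card's middle eight tenths, is estimated at 2.01 Å and calculated at 2.02 Å; N2-C9 spans 2.24 Å to 2.46 Å over the card's middle eight tenths, is estimated at 2.33 Å and calculated at 2.41 Å. Which of the two forming bonds is the longer, the estimate has right: N2-C9.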